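Let us look at what sits around the reacting atoms in `C[C:4]#[N+:7][CH2-:1]` and `C[C:9]#[C:2]c1cccc(Cl)c1`. In the first molecule C4 carries a methyl group and is bonded to N7, and N7 is bonded to the methylene end C1. N7 bears the formal positive charge and C1 the formal negative one. In the second molecule C9 carries a methyl group, while C2 carries a phenyl ring with a chlorine meta to the point of attachment. Two bonds form, C4-C9 and C1-C2, and the drawn product is `C[C:4]1=[N:7][CH2:1][C:2](c2cccc(Cl)c2)=[C:9]1C`. Its ring is five-membered and holds a carbon-nitrogen double bond, a carbon-carbon double bond and a methylene group.

The step drawn here, read from left to right, is a 1,3-dipolar cycloaddition of a nitrile ylide to an alkyne.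

The forecaster thought this dipole very reactive. The forecaster reasoned that C1 would donate from a high-lying orbital into the antibonding pi orbital of the alkyne. It reasoned that the aryl group on C2 would lower that acceptor orbital. The methyl groups on C4 and C9 should add a penalty at the forming C4-C9 bond. The alkyne carbons would also have to bend from linear. The forecaster concluded that the reactive dipole would outweigh these penalties, but that a real barrier would remain. For the overall energy the forecaster reasoned that two new carbon-carbon sigma bonds would replace one alkyne pi bond and the charge-separated bonding of the ylide. It expected the new carbon-nitrogen double bond and the conjugated carbon-carbon double bond to help the balance.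

Before we write any energy on the board, we agree that what follows is electronic energy at ωB97M-V/def2-TZVP on geometries from B3LYP-D3(BJ)/def2-SVP in the gas phase wherever nothing else is named, with each barrier counted from the separated molecules. For this saddle point the calculation finds a barrier in electronic energy above the separated molecules at ωB97M-V/def2-TZVP//B3LYP-D3(BJ)/def2-SVP in the gas phase that comes to 9.0 kcal/mol. On the height of that climb, the blind forecast of 12.0 kcal/mol for the barrier in electronic energy above the separated molecules at ωB97M-V/def2-TZVP//B3LYP-D3(BJ)/def2-SVP in the gas phase lies 3.0 kcal/mol over the calculated value.

Where do we start the count, though? The two partners also form a complex on the reactant side, a zero of its own. From there the calculation has a barrier in electronic energy above the complex of the two partners at ωB97M-V/def2-TZVP//B3LYP-D3(BJ)/def2-SVP in the gas phase that comes to 12.7 kcal/mol. Let us look at the gap between the two zeros at the level that made the geometries. Here counted from the complex of the two partners the barrier in electronic energy at B3LYP-D3(BJ)/def2-SVP in the gas phase is 4.9 kcal/mol higher than counted from the separated molecules. The depth of the complex is no sharp number here: in a double-zeta basis close partners borrow each other's basis functions, and that lowers both the complex and the transition state by a few kcal/mol against the separated molecules.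

Now we go back to the separated molecules and take up the question of level. With the saddle point and the minima on both sides kept as optimised at B3LYP-D3(BJ)/def2-SVP, the barrier in electronic energy above the separated molecules in the gas phase comes to 6.0 kcal/mol at B3LYP-D3(BJ)/def2-SVP, 4.5 kcal/mol at B3LYP-D3(BJ)/6-31G(d), 6.8 kcal/mol at M06-2X/6-31G(d), 9.0 kcal/mol at ωB97X-D/6-311+G(d,p) and 9.0 kcal/mol at ωB97M-V/def2-TZVP. Each entry can be read as a shift from the level of the geometries. Going down the list, in electronic energy in the gas phase, the change from B3LYP-D3(BJ)/def2-SVP to B3LYP-D3(BJ)/6-31G(d)//B3LYP-D3(BJ)/def2-SVP lowers the barrier, counted from the separated molecules, by 1.5 kcal/mol. Next along, in electronic energy in the gas phase, the change from B3LYP-D3(BJ)/def2-SVP to M06-2X/6-31G(d)//B3LYP-D3(BJ)/def2-SVP moves the barrier, counted from the separated molecules, by 0.8 kcal/mol, which counts as about the same. Then in electronic energy in the gas phase, the change from B3LYP-D3(BJ)/def2-SVP to ωB97X-D/6-311+G(d,p)//B3LYP-D3(BJ)/def2-SVP raises the barrier, counted from the separated molecules, by 3.0 kcal/mol.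

Last, where does the step lead? The step has a reaction energy in electronic energy between the separate, relaxed molecules of the two sides at ωB97M-V/def2-TZVP//B3LYP-D3(BJ)/def2-SVP in the gas phase that comes to -95.3 kcal/mol. The path has a reaction energy in electronic energy between the minima at the two ends of the path at ωB97M-V/def2-TZVP//B3LYP-D3(BJ)/def2-SVP in the gas phase that comes to -91.5 kcal/mol. The calculation also has a reaction energy in electronic energy between the minima at the two ends of the path at B3LYP-D3(BJ)/def2-SVP in the gas phase that comes to -86.0 kcal/mol. The blind forecast of -68.0 kcal/mol for the reaction energy in electronic energy between the separate, relaxed molecules of the two sides at ωB97M-V/def2-TZVP//B3LYP-D3(BJ)/def2-SVP in the gas phase lies 27.3 kcal/mol over the calculated value.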